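Bonds to make and break, by their labels, are what I pin down in `CC(=O)N(C)[C:3]#[C:7][CH2:9][O:1][CH:8]=[CH2:5]>>CC(=O)N(C)[C:3]([CH2:5][CH:8]=[O:1])=[C:7]=[CH2:9]`. The step drawn here, read from left to right, is a propargyl Claisen-type [3,3]-sigmatropic rearrangement to an allene. C5-C3 forms and O1-C9 breaks: one bond of each kind. The other four bonds on my list change order between atoms that stay joined.

Reactant, walking along the chain: a nitrogen carrying a methyl group and an acetyl group sits on C3. C3 is triple-bonded to C7, C7 is bonded to the methylene carbon C9, and C9 is bonded to the ether oxygen O1. O1 carries a vinyl group, with C8 as the carbon bearing one hydrogen and C5 as the terminal methylene end. It is an open chain: a propargyl vinyl ether with the amide nitrogen on the alkyne carbon at the far end from the oxygen.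

Product, same walk: C3 still carries that nitrogen, with its methyl and acetyl groups in place. C3 now also carries C5, which is a methylene between C3 and C8. C8 with O1 is an aldehyde group, with its one hydrogen still on C8. On the other side, C3, C7 and C9 make up the allene, with C7 as the central carbon bearing no hydrogen and C9 as the terminal methylene. This is an open chain too.

Bond by bond: C8-O1 rises to a double bond, which gives the aldehyde. C5-C8 drops to a single bond, which uses up the vinyl double bond. C9-C7 rises to a double bond. C7-C3 is drawn triple on the left and double on the right. The link between the two ends of the chain moves: the oxygen leaves C9, and the vinyl terminus C5 lands on C3, the carbon with the nitrogen on it.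

At the saddle point the reacting atoms O1, C8, C5, C3, C7 and C9 form a ring of six atoms. Keep in mind what sits on them: the nitrogen on C3, two hydrogens each on C5 and C9, one on C8, none on C7.

Energies are electronic, at B3LYP-D3(BJ)/def2-SVP in the gas phase, counted from the minimum at the reactant end of the path; how far a bond has come means the share made of its change in Wiberg bond order between the path's two ends. The step has a barrier of 25.1 kcal/mol and a reaction energy of -19.8 kcal/mol. The saddle point has C5-C3 at 2.23 Å (bond order 0.31) and O1-C9 at 1.87 Å (bond order 0.46). At the saddle point the two forming and breaking bonds have come 41% of their way on the mean; its class, 120 steps computed alike, has a median of 38%, with eight of ten from 32% to 41%: this step lies at the upper edge of that span, within a point of its end. Halved at the median of their reaction energies, -24.9 kcal/mol, these steps show a median of 37% at the saddle points of the more downhill half and of 40% in the other half: in this class the bonds have come less far at the saddle points of the more downhill steps; this step is of the less downhill half. Three classes, computed alike and ordered by their median reaction energies, each with that median and, behind it, the median of how far the bonds have come at its saddle points: 57 steps of the kind a 1,3-dipolar cycloaddition of an azomethine imine to an alkyne: -58.7 kcal/mol, 24%; this step's own class, 120 steps: -24.9 kcal/mol, 38%; 71 steps of the kind a 1,3-dipolar cycloaddition of nitrous oxide to an alkene: +0.9 kcal/mol, 42%. A next step of this step's class has 6 points to allow for around the class's median: eight of ten or more of its steps keep within that; less far the more downhill that next step is. At the more reliable ωB97M-V/def2-TZVP the median reaction energy for the 1,3-dipolar cycloaddition of nitrous oxide to an alkene would be about -5 kcal/mol in place of +0.9 kcal/mol, so over half of the steps counted for it are downhill, not uphill.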